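Here is the step you asked about: `Cc1cc(=O)n2c(C[C:4](c3ccccc3)=[O:1])[n:6]nc2[nH]1.[IrH+:5]<-1<-2<-3<-4<-5([N:7](CC[NH2:3]1)S(=O)(c1ccc(C)cc1)=O)<-[c]1([c-]2([c]5([c]4(C)[c]31C)C)C)C>>Cc1cc(=O)n2c(C[C@@H:4](c3ccccc3)[OH:1])[n:6]nc2[nH]1.[Ir+:5]<-1<-2<-3<-45([NH:3]CC[N:7]5S(=O)(=O)c5ccc(cc5)C)<-[c]5(C)[c]1([c]2([c-]4(C)[c]35C)C)C`. Walk it from the methyl group that opens it: that group sits on a six-membered ring, which carries a ring carbonyl and is fused to a five-membered ring with three nitrogens, N6 among them. A methylene on the five-membered ring leads to C4, which holds a phenyl group and O1. Then comes the metal partner, where H5 sits on Ir5, and N3, also on Ir5, carries H3a and H3b. At the start Ir5 holds pentamethylcyclopentadienyl and a tosylated ethylenediamine, and the whole is neutral, as the charges drawn on the metal and on its ring cancel. The drawing shows a transfer of two hydrogens, one from iridium and one from nitrogen, to a carbonyl group. As drawn, C4-H5 and O1-H3a form, and Ir5-H5 and N3-H3a break. A neural network potential named OrbMol v2 gave both geometries and energies. The two drawn molecules form one complex at the start and at the end.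

The forecaster saw the drawing, the kind of step, the method and a note on the starting form, but no number. The forecaster took the iridium hydride for electron-rich, with the pentamethylcyclopentadienyl ring as a strong donor, and let H5 leave readily. It had the tosyl group pull density from its own nitrogen, and it placed H3a in a hydrogen bond to O1 from the outset, with N6 perhaps helping to hold the substrate. It pictured a concerted but uneven transfer, with the hydride reaching C4 first and O1 taking up H3a late, once that oxygen had gained charge. It weighed the phenyl group, whose conjugation with the carbonyl would be lost, against the electron-poor heterocycle, which made C4 somewhat more electrophilic. Counting from a hydrogen-bonded well, it judged the barrier modest. It called the step slightly uphill, as the new bonds to hydrogen paid for the lost pi bond while the metal gave up its hydride and the nitrogen its proton, with the amido complex helped by pi donation and by the alcohol reaching back to the nitrogen. It set the saddle central to slightly late in the hydride transfer.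

Now for the calculation. The earlier and later steps of the cycle were not calculated. In the reactant form Ir5-H5 is 1.60 Å, at the transition state 1.90 Å, and the forecast of 1.73 Å for Ir5-H5 in the transition structure turned out 0.17 Å too short. At the saddle point C4-H5 is 1.24 Å, in the product form 1.10 Å, and the guess of 1.55 Å for C4-H5 in the transition structure came out 0.31 Å too long. The hydride still bridges metal and carbon at the transition state, nearer to carbon, while the proton is on the move. N3-H3a runs from 1.02 Å in the reactant form to 1.08 Å in the transition state, and O1-H3a is 0.98 Å in the product form. The saddle-point length of O1-H3a is left out, as the method fixes it less well. At the transition state the angle Ir5-H5-C4 comes to 153°, and at the saddle point the angle N3-H3a-O1 comes to 161°. O1-C4 is 1.31 Å in the transition structure, against 1.21 Å in the reactant form and 1.41 Å in the product form. Ir5-N3 goes from 2.14 Å through 2.11 Å at the transition state to 1.99 Å. At the transition state Ir5-N7 stands at 2.09 Å; it is 2.12 Å in the reactant form and 2.01 Å in the product form. The contact H3b···N6 reads 2.8 Å at the saddle point, against 2.2 Å in the reactant form and 2.7 Å in the product form.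

Next come the energies, which answer your question. OrbMol v2 approximates ωB97M-V/def2-TZVPD, and a small network taught at that level on like steps corrected its electronic energies. Zero-point energy is missing from the electronic energies, and a hydrogen moves in this step. Numbers mean gas-phase electronic energy, counted from the starting form. The step takes a climb of 20.1 kcal/mol to the saddle point. The start is one located arrangement of the partners, in one conformer, which need not be the lowest. On the barrier the forecaster named 11.0 kcal/mol, which is 9.1 kcal/mol too low. The end lies 3.9 kcal/mol above the start, which leaves an activation barrier of 16.2 kcal/mol for the way back. For end minus start the guess came to 3.0 kcal/mol, 0.9 kcal/mol too low.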